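`O=[C:9]1[CH2:4][CH:6]=[CH:2][C@H:5](c2ccc(C(F)(F)F)cc2)[O:8]1>>O=[C:9]=[O:8].FC(F)(F)c1ccc(/[CH:5]=[CH:2]\[CH:6]=[CH2:4])cc1`

`O=[C:9]1[CH2:4][CH:6]=[CH:2][C@H:5](C2CCC2)[O:8]1>>O=[C:9]=[O:8].C1CC(/[CH:5]=[CH:2]\[CH:6]=[CH2:4])C1`

The two reactions drawn here belong to one class: read from left to right, each is a retro-hetero-Diels-Alder loss of carbon dioxide from a 3,6-dihydro-2-pyranone to a diene.

The two structures differ in one group. The 4-(trifluoromethyl)phenyl member carries a benzene ring bearing a trifluoromethyl group para to its point of attachment; the cyclobutyl member carries, in that place, a saturated ring of four carbon atoms joined through one of them. The rest of the reactant is drawn alike in both: a six-membered cyclic ester with one ring oxygen and one ring carbon-carbon double bond. Going round that ring, C9 is the carbonyl carbon, bonded to the ring oxygen O8 and to the methylene carbon C4; C4 is bonded to C6, C6 is double-bonded to C2, C2 is bonded to C5, and C5 is bonded to O8, which completes the ring. C5 also bears one hydrogen and the varied group, and it is the one stereocentre drawn.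

In both members two bonds break, C4-C9 and C5-O8, and no new bond forms between atoms that were apart. Around the ring, C4-C6 rises to a double bond, C2-C5 rises to a double bond, C6-C2 drops to a single bond, and O8-C9 rises to a double bond. The varied group stands directly on a reacting atom, C5, one end of the breaking C5-O8 bond.

One product is carbon dioxide, built from C9, O8 and the carbonyl oxygen. The other is a diene whose chain runs C4, C6, C2, C5, with C4 as a methylene end and the varied group on C5 at the other end, drawn on the same side of the C2-C5 double bond as C6.

The zero of both barriers is the reactant at its lowest located minimum; all barriers here are electronic energies in the gas phase; no lower barrier is named where the two lie within 1.0 kcal/mol; the energies at both levels rest on the geometries optimised at B3LYP-D3(BJ)/def2-SVP.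

At M06-2X/def2-TZVP the calculation gives 46.5 kcal/mol for the 4-(trifluoromethyl)phenyl member and 49.1 kcal/mol for the cyclobutyl member: the two lie 2.6 kcal/mol apart, and the 4-(trifluoromethyl)phenyl member has the lower barrier.

The 4-(trifluoromethyl)phenyl member comes to a barrier of 45.9 kcal/mol at ωB97M-V/def2-TZVP, the cyclobutyl member to one of 48.3 kcal/mol, a gap of 2.4 kcal/mol with the 4-(trifluoromethyl)phenyl member as the lower.

With the change of level the 4-(trifluoromethyl)phenyl member's barrier moves by -0.6 kcal/mol and the cyclobutyl member's by -0.8 kcal/mol; the gap, the cyclobutyl member's barrier less the 4-(trifluoromethyl)phenyl member's, goes from +2.6 kcal/mol to +2.4 kcal/mol: a move of 0.2 kcal/mol.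

For the 387 pairs counted in this class, which 306 reactions make up, by size, the median move is 1.5 kcal/mol for a barrier and 0.2 kcal/mol for a gap, and eight gaps of ten move by 0.4 kcal/mol or less; where the gap is called at M06-2X/def2-TZVP, in 255 pairs, the order holds at ωB97M-V/def2-TZVP in 243, turns in none and is too close to call in 12; the count holds this pair too.

If a further pair of this class is in question, the estimate of the gap at ωB97M-V/def2-TZVP is the gap at M06-2X/def2-TZVP, to within 0.4 kcal/mol in eight cases of ten; against a gap's 0.2 kcal/mol, a barrier's own median move is 1.5 kcal/mol: twice as much or more; the 0.4 kcal/mol comes from the spread of the gaps' moves and holds nothing of the error of either level.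

This pair's gap moves by 0.2 kcal/mol, within the 0.4 kcal/mol that eight of ten keep; the order of the two holds, with the 4-(trifluoromethyl)phenyl member the lower at M06-2X/def2-TZVP as at ωB97M-V/def2-TZVP.

How often such an estimate holds was counted on some computed cases of the class; for further cases it may hold less often.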